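`COC(=O)[C:8]1=[C:2](C(C)=O)[N:4](C)[C:6](=[O:10])[C:7]1=[O:5]`

What can be trusted before any calculation is what the drawing shows, so start there. The ring has five atoms: C8, C2, N4, C6 and C7. C8 carries a methyl ester group and C2 an acetyl group, and these two ring carbons are joined by a double bond. N4 carries a methyl group and is bonded to C2 and C6. C6 and C7 are neighbouring carbonyl carbons, with O10 on C6 and O5 on C7. The acetyl and ester groups stand outside the ring, and none of their bonds changes as drawn. The reaction as drawn is `COC(=O)[C:8]1=[C:2](C(C)=O)[N:4](C)[C:6](=[O:10])[C:7]1=[O:5]>>COC(=O)[C:8](/[C:2](C(C)=O)=[N:4]/C)=[C:7]=[O:5].[C-:6]#[O+:10]`. As drawn, from left to right, this step is a loss of carbon monoxide from a pyrrole-2,3-dione to an imidoylketene.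

What must change? Two bonds break, N4-C6 and C6-C7, and no new bond forms. C6 leaves the ring with O10 as carbon monoxide. N4-C2 rises to a double bond, C7-C8 rises to a double bond, C6-O10 rises to a triple bond, and C8-C2 drops to a single bond. What is left is an open chain with the acetyl group still on C2 and the ester group still on C8. The drawing says which bonds go, but it is silent on when they go and at what price.

Which of the two breaking bonds should give way first? The forecaster reasoned that C6-C7 would be the weak one because it joins two adjacent carbonyl carbons. It thought that N4-C6 would be stiffer, as an amide bond with partial double-bond character. From the structures one would then expect C6-C7 to stretch first and N4-C6 to break only afterward. The forecaster pictured the nitrogen lone pair pushing the carbon monoxide out once C6-C7 had gone. The forecaster concluded that the two cleavages would come in sequence and that the path would run in two stages. It argued that the bonds broken would outnumber those formed and that the transition state should come late. The forecaster guessed a height for the barrier too. It reasoned that the ester and acetyl groups would lower that height slightly through conjugation in the opening product. Each of these guesses needs testing, one at a time.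

An energy means little until its terms are fixed. Barriers are counted from the minimum at the reactant end of the path; unless something else is named they are given in electronic energy, in the gas phase, at B3LYP-D3(BJ)/def2-SVP. The bond orders are of Wiberg's kind, in the IAO basis.

What has to be known next is how much of the two ring bonds at C6 is left partway along the path. At 50% of the stretch of the path in which the bonds change the electronic energy at B3LYP-D3(BJ)/def2-SVP in the gas phase is 43.0 kcal/mol above the minimum at the reactant end of the path, with N4-C6 at 2.02 Å (bond order 0.37), C6-C7 at 2.21 Å (0.31).

One point on a path says where the atoms stand there and nothing beyond it, so the next question has to be asked separately. Where is the top of the climb? The transition state comes at 58% of the stretch of the path in which the bonds change.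

How high is that top? The calculation's answer is a 43.5 kcal/mol barrier in electronic energy above the minimum at the reactant end of the path at B3LYP-D3(BJ)/def2-SVP in the gas phase. Beside it stands a 40.5 kcal/mol barrier in electronic energy above the minimum at the reactant end of the path at ωB97M-V/def2-TZVP//B3LYP-D3(BJ)/def2-SVP in the gas phase. The blind forecast of 33.0 kcal/mol for the barrier in electronic energy above the minimum at the reactant end of the path at B3LYP-D3(BJ)/def2-SVP in the gas phase lies 10.5 kcal/mol under the calculated value.

A height alone leaves the place of the top open. As to its position, the blind forecast that the transition state would be late holds: judged by how far the bond changes have come, the transition state is late.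

How many stages does the path pass through? The forecast that the path would run in two stages does not hold: the path has a single stage.

That leaves the two ring bonds themselves. Do they change together or one after the other? N4-C6 is half changed at 37% of the stretch of the path in which the bonds change, and C6-C7 is half changed at 40% of that stretch. On the sequence, the blind forecast that C6-C7 would change before N4-C6 along the path stays open: the calculation does not settle it.

One more look is due, further along the stretch, at the same two bonds. At 74% of the stretch of the path in which the bonds change the electronic energy at B3LYP-D3(BJ)/def2-SVP in the gas phase is 42.3 kcal/mol above the minimum at the reactant end of the path, with N4-C6 at 2.29 Å (bond order 0.19), C6-C7 at 2.54 Å (0.10).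

The point at 74% of that stretch is not the path's end: its energy stands 7.4 kcal/mol above the minimum at the product end of the path. For the whole step the calculation gives a reaction energy of 34.9 kcal/mol in electronic energy between the minima at the two ends of the path at B3LYP-D3(BJ)/def2-SVP in the gas phase. With the geometries unchanged, a better level, ωB97M-V/def2-TZVP, gives this step a reaction energy of +25.4 kcal/mol.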